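A: The forecaster's first thought was that the four reacting atoms would make an awkward ring. Here is the step: `C[C@@:3]1([CH:1]=O)C[C@H:2]1N>>C[C:3]1=[C:2](N)C1.O=[CH2:1]`. The hydrogen H2 sits on the ring carbon C2, and the formyl carbon C1 hangs on the neighbouring ring carbon C3.

B: What has to happen, as drawn?

A: C2-H2 breaks and C1-H2 forms. C3-C1 breaks, which sets formaldehyde, `C=O`, free. C3-C2 rises to a double bond inside the three-membered ring, giving `CC1=C(N)C1`.

B: And the oxygen?

A: The forecaster reasoned that the carbonyl oxygen stood outside the cycle and that it could not widen the ring to six members. It expected a four-centre elimination of this kind to cost a great deal. The forecaster thought the products would lie high above the reactant, since a cyclopropene would replace a cyclopropane. It judged that the amino group on the new double bond would help only slightly.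

B: What did that mean for the geometry?

A: The forecaster inferred that the transition state would come late. The new bond to hydrogen should then already be fairly short, and the forecaster pictured the exocyclic carbon-carbon bond stretched a long way.

B: Then the calculation. Which lengths does the saddle point have?

A: The calculation gives 1.24 Å for C1-H2 and 1.81 Å for C2-H2 and 1.61 Å for C3-C1 at the transition state. For reference, the starting geometry has C3-C1 measuring 1.49 Å at the reactant end of the path and C2-H2 measuring 1.10 Å.

B: How far have the bonds changed in bond order?

A: A word on definitions: the charges are IAO charges and the bond orders are of Wiberg's kind, in the IAO basis, at B3LYP-D3(BJ)/def2-SVP. In those terms, C2-H2 has made 82% of its change in bond order at the transition state, and C1-H2 has made 74% of its change in bond order. For the carbon-carbon bond, C3-C1 has made 23% of its change in bond order.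

B: And averaged?

A: The calculation finds that the three forming and breaking bonds have made 60% of their change in bond order on average, with a synchronicity of 0.69 at the transition state.

B: What about the sequence along the path?

A: The path runs in one stage. Within it, along the path C2-H2 and C1-H2 change together, and along the path C2-H2 changes before C3-C1.

B: What moves in the imaginary mode?

A: The saddle point has a single imaginary frequency of 826i cm-1. By the calculation, of the stretching of the three forming and breaking bonds in the imaginary mode, C2-H2 makes up 78%.

B: Does charge shift on the carbon that gives up the hydrogen?

A: The calculation gives C2 with a charge of -0.01 e at the reactant end of the path and then C2 with a charge of 0.19 e at the transition state.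

B: Now the energies. What is the convention?

A: For what comes next, unless something else is named, an energy here is an electronic energy at ωB97M-V/def2-TZVP on geometries from B3LYP-D3(BJ)/def2-SVP in the gas phase, and a barrier is counted from the minimum at the reactant end of the path. The calculation gives a barrier of 78.1 kcal/mol in electronic energy above the minimum at the reactant end of the path at ωB97M-V/def2-TZVP//B3LYP-D3(BJ)/def2-SVP in the gas phase.

B: And the products?

A: The calculation gives a reaction energy of 48.5 kcal/mol in electronic energy between the minima at the two ends of the path at ωB97M-V/def2-TZVP//B3LYP-D3(BJ)/def2-SVP in the gas phase.

B: Do the other functionals differ?

A: By the calculation, the same saddle point gives a barrier in electronic energy above the minimum at the reactant end of the path in the gas phase of 73.7 kcal/mol at B3LYP-D3(BJ)/def2-SVP, 78.2 kcal/mol at M06-2X/def2-TZVP and 78.1 kcal/mol at ωB97M-V/def2-TZVP.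

B: Then item by item. The barrier?

A: On the barrier: the blind forecast of 72.0 kcal/mol for the barrier in electronic energy above the minimum at the reactant end of the path at ωB97M-V/def2-TZVP//B3LYP-D3(BJ)/def2-SVP in the gas phase came out 6.1 kcal/mol too low.

B: The place of the transition state?

A: On its position: the blind forecast that the transition state would be late does not hold: this is a central transition state.

B: The bond to hydrogen?

A: On C1-H2: the blind forecast of 1.45 Å for C1-H2 at the transition state came out 0.21 Å too long.

B: The bond to the formyl carbon?

A: On C3-C1: the forecast of 2.15 Å for C3-C1 came out 0.54 Å too long.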